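I start with what is drawn. One partner is `C[N:6]=[O:2]`: N6 carries a methyl group and a double bond to O2. The other is `C=C[NH2:4]`: N4 carries two hydrogens, H4 among them, and sits next to a vinyl group. The product is `C=C[NH:4][N:6](C)[OH:2]`. So I list the changes. N6-N4 forms. O2-H4 forms. N4-H4 breaks. N6-O2 drops to a single bond. The four reacting atoms N4, N6, O2 and H4 close a ring of four atoms at the transition state.

What would one expect from the structures alone? The forecaster reasoned that the lone pair on N4 would attack an electrophilic N6. It expected positive charge to build on N4 and negative charge on O2. It reasoned that H4 would cross only afterwards, since a proton transfer inside so small a ring should be awkward. The forecaster concluded that the path would run in two stages through a single saddle point. For the height, the forecaster thought the tight ring would cost something, but that a good acceptor and a good donor should keep the cost moderate. It pictured the nitrogen-nitrogen bond partly made and the proton only slightly moved at the saddle point, so it expected a central transition state.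

Now I walk the path. I need conventions before any value. For energies, what follows is electronic energy at B3LYP-D3(BJ)/def2-SVP in the gas phase wherever nothing else is named, with each barrier counted from the complex of the two partners. For bonding, bond orders are Wiberg bond orders in the IAO basis.

I stop on the way up and look at the two nitrogens and at where H4 sits. In the calculation, at 26% of the stretch of the path in which the bonds change the electronic energy at B3LYP-D3(BJ)/def2-SVP in the gas phase is 24.1 kcal/mol above the complex of the two partners, with N6-N4 at 1.92 Å (bond order 0.32), O2-H4 at 2.01 Å (0.02), N4-H4 at 1.02 Å (0.87).

Next I want the top itself. How high is it? The computed profile peaks with a 46.5 kcal/mol barrier in electronic energy above the complex of the two partners at B3LYP-D3(BJ)/def2-SVP in the gas phase. A second treatment on the same geometry yields a 45.4 kcal/mol barrier in electronic energy above the complex of the two partners at ωB97M-V/def2-TZVP//B3LYP-D3(BJ)/def2-SVP in the gas phase. On the height, the blind forecast of 26.0 kcal/mol for the barrier in electronic energy above the complex of the two partners at B3LYP-D3(BJ)/def2-SVP in the gas phase lies 20.5 kcal/mol under the calculated value.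

Where on the path does that top lie? I commit to the location: the transition state comes at 61% of the stretch of the path in which the bonds change. The blind forecast that the transition state would be central holds: judged by how far the bond changes have come, the transition state is central.

I move past the top. The thing to check now is which heavy atom owns H4. Beyond the saddle point, at 76% of the stretch of the path in which the bonds change the electronic energy at B3LYP-D3(BJ)/def2-SVP in the gas phase is 23.5 kcal/mol above the complex of the two partners, with N6-N4 at 1.59 Å (bond order 0.92), O2-H4 at 1.04 Å (0.70), N4-H4 at 1.55 Å (0.17).

Now the sequence of the bond changes. For the new bond between the nitrogens, N6-N4 reaches half of its change at 45% of the stretch of the path in which the bonds change. For the bond that gives up the hydrogen, N4-H4 reaches half of its change at 66% of that stretch. The blind forecast that N6-N4 would change before N4-H4 along the path holds: along the path N6-N4 changes before N4-H4.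

One question is left, the shape of the whole path. As for that shape, the forecast that the path would run in two stages does not hold: the path runs in one stage.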